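Notes on `CCC/C(C)=[C:6]1\[CH2:4][C:7](=O)[O:1]1>>CCCC(C)=[C:6]=[O:1].O=[C:7]=[CH2:4]`: the two bonds to break are C4-C6 and C7-O1, and they lie on opposite sides of the ring.

The step drawn here, read from left to right, is a [2+2] cycloreversion of a 4-alkylidene beta-lactone to two ketenes.

The reactant holds a four-membered ring of three carbons and one oxygen. C6 is bonded to O1 and C4, carries no hydrogen, and has an exocyclic double bond to a carbon bearing a methyl and a propyl group. C4 is a methylene carbon with two hydrogens, sitting between C6 and C7 in the connectivity. C7 is a carbonyl carbon, single-bonded to the ring oxygen O1, which makes the ring's ester group the C7 and O1 stretch.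

The product side is two separate molecules, both ketenes. One holds C6 and O1, and its other carbon bears the methyl and propyl groups. The other holds C4 and C7, with a methylene end at C4 and a second oxygen doubly bonded to C7. O1-C6 rises to a double bond, and C4-C7 rises to a double bond. Neither product has a bond between two atoms that were unconnected in the reactant.

Both levels are run on one set of geometries, from B3LYP-D3(BJ)/def2-SVP; by reaction energy is meant the difference between the separate, relaxed molecules of the two sides; all energies are electronic energies in the gas phase.

This step's reaction energy reads 30.2 kcal/mol at M06-2X/def2-TZVP and 31.5 kcal/mol at ωB97M-V/def2-TZVP; the shift is +1.3 kcal/mol.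

Among the 54 steps counted for this class, the shift has a median of +1.3 kcal/mol, eight of ten from +0.9 kcal/mol to +2.4 kcal/mol; among those counted, this step lies inside that span.

With a further step of this class in hand, its reaction energy at M06-2X/def2-TZVP plus 1.3 kcal/mol stands for the one at ωB97M-V/def2-TZVP, allowing 1.1 kcal/mol (how far the span above reaches from its median); what the margin covers is the shift's spread among the counted steps, not the error of either level.

Worked on this step, 30.2 kcal/mol plus 1.3 kcal/mol makes 31.5 kcal/mol: the value at ωB97M-V/def2-TZVP, to the tenth.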